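Start with what sits on and next to the reacting atoms in this reaction: `COC[C@]1(C(=O)OC)C[C@:9]2(C)[N:8]=[N:6][C@H:3]1[N:2]=[N:7]2>>COC[C@]1(C(=O)OC)C[C:9](C)=[N:8][N:6]=[CH:3]1.[N:2]#[N:7]`. The step drawn here, read from left to right, is a retro-Diels-Alder loss of dinitrogen from the bridged adduct of an azine and an alkene or allene.

C9 is a bridgehead carbon bearing a methyl group and a ring methylene, with N8 and N7 as its two nitrogen neighbours. C3 is the partner bridgehead: it bears one hydrogen and has N6 and N2 as its nitrogen neighbours. Its fourth neighbour is a quaternary ring carbon that holds a methoxymethyl group and a methyl ester, and the ring methylene ties that carbon to C9. The reactant is a single molecule with three two-atom bridges between C9 and C3: N8 and N6 joined by a double bond, N2 and N7 joined by a double bond, and the pair of ring carbons. Any two of these bridges, with the bridgeheads, make a six-membered ring.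

Two bonds break, C9-N7 and N2-C3. These are the two links that hold the N2 and N7 pair in the bicycle, and N7-N2 rises to a triple bond in the departing dinitrogen. The product ring is a six-membered ring with a new azine chain: C9-N8 rises to a double bond, C3-N6 rises to a double bond, and N6-N8 drops to a single bond. C9 now bears its methyl group on one carbon-nitrogen double bond, and C3 bears its hydrogen on the other.

One level throughout, B3LYP-D3(BJ)/def2-SVP, gas phase, geometries and harmonic frequencies included; in this class one molecule passes through the saddle point; each barrier is taken from the reactant at its lowest located minimum. The zero-point energy is the vibrational energy left at absolute zero; the saddle point's share less the starting point's is added to the electronic barrier. This step's barrier goes from 10.1 kcal/mol in electronic energy to 8.4 kcal/mol with zero-point energy: by -1.7 kcal/mol. Four in five corrections among 562 counted steps of this class fall between -2.0 kcal/mol and -1.7 kcal/mol; the median is -1.9 kcal/mol; the step told here lies at the upper end of that range. The class's lesson for a further step: electronic barrier less 1.9 kcal/mol for the barrier with zero-point energy; a margin of 0.2 kcal/mol covered at least four in five counted steps. Tried on this step: 10.1 kcal/mol with 1.9 kcal/mol taken off comes to 8.2 kcal/mol; the calculation gives 8.4 kcal/mol: 0.2 kcal/mol off, inside the margin.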